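Which bonds have to be made and broken here, and between which atoms? Read them off the reaction as drawn: `CC(C)O[C:6]([N-:4][N+:5]#[C:3]C)=[O:7]>>CC(C)O[c:6]1[n:4][n:5][c:3](C)[o:7]1`. The step drawn here, read from left to right, is a ring closure of an N-acyl nitrile imine to a 1,3,4-oxadiazole.

Start with the reactant. What do you find along its chain? An isopropyl group sits on an oxygen, and that oxygen sits on C6. C6 is a carbonyl carbon: it carries O7 by a double bond and N4 by a single bond. N4 bears the formal negative charge and is joined by a single bond to N5. N5 bears the formal positive charge and is joined by a triple bond to C3, and C3 carries a methyl group. The molecule is one open chain, with its two formal charges on neighbouring nitrogens.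

Now, what has to be made? One new bond, C3-O7, between the carbon at one end of the reacting chain and the carbonyl oxygen at the other. And what has to be broken? Nothing outright: three bonds of the chain change order. Write the product with its ring bonds drawn out and you can read them off. C6-O7 drops to a single bond. N4-C6 rises to a double bond. C3-N5, the triple bond of the reactant, becomes a double bond.

What is new in the product? A five-membered ring of O7, C3, N5, N4 and C6, which carries the two formal charges of the reactant no longer. C3 now bears its methyl group, O7 and N5, and C6 bears the isopropoxy oxygen, O7 and N4.

Counted from the reactant at its lowest located minimum: electronic energies, gas phase, geometries from B3LYP-D3(BJ)/def2-SVP throughout. This step's barrier is 13.0 kcal/mol at B3LYP/def2-SVP and 12.0 kcal/mol at B3LYP-D3(BJ)/def2-SVP: it moves by -1.0 kcal/mol. Over 97 steps of the class, computed alike, that change has a median of -1.1 kcal/mol; its middle eight tenths run from -1.2 kcal/mol to -0.8 kcal/mol: this step lies inside that span. What to allow for on a next step of this class computed alike: 0.3 kcal/mol around the barrier at B3LYP/def2-SVP with the class's median added, as in eight of ten or more of these steps. This step's own sum, 11.9 kcal/mol, misses its barrier at B3LYP-D3(BJ)/def2-SVP by 0.1 kcal/mol: within the allowance; taken as it is, the barrier at B3LYP/def2-SVP misses that at B3LYP-D3(BJ)/def2-SVP by 1.0 kcal/mol; this step is itself among the 97 steps counted.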